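Start with the groups on the reacting atoms in `COc1ccc([C:4]([N-:5][N+:2]#[C:9]C)=[O:6])cc1>>COc1ccc(-[c:4]2[n:5][n:2][c:9](C)[o:6]2)cc1`: C4 carries a benzene ring with a methoxy group opposite the point of attachment, and C9 carries a methyl group. As drawn, from left to right, this step is a ring closure of an N-acyl nitrile imine to a 1,3,4-oxadiazole. The left side, `C[C:9]#[N+:2][N-:5][C:4](=[O:6])c1ccc(OC)cc1`, is built around an open chain of five atoms, running C9, N2, N5, C4, O6. C9 is triply bonded to N2, which bears a formal positive charge, and the neighbouring N5 bears a formal negative charge. C4 is a carbonyl carbon, doubly bonded to O6 and singly bonded to N5. The right side, `COc1ccc(-[c:4]2[n:5][n:2][c:9](C)[o:6]2)cc1`, is a neutral molecule built on a five-membered ring of two carbons, two nitrogens and one oxygen. The one new bond is C9-O6, which joins the two ends of the chain and leaves O6 bonded to both C4 and C9. No bond between the chain atoms is gone outright. C4-O6 drops to a single bond. N5-C4 rises to a double bond. C9-N2, triple on the left, is drawn as a double bond in the ring. The geometries come from B3LYP-D3(BJ)/def2-SVP and stay the same at both levels; the comparison is of electronic energies in the gas phase; a reaction energy is the difference between the reactant and the product, each at its lowest located minimum. From B3LYP/def2-SVP to B3LYP-D3(BJ)/def2-SVP this step's reaction energy goes from -31.5 kcal/mol to -32.1 kcal/mol: the reaction energy shifts by -0.6 kcal/mol. Among the 134 steps counted for this class, the same change of level shifts the reaction energy by -0.9 kcal/mol in the median, by -1.0 kcal/mol to -0.5 kcal/mol in eight of ten; this step, one of those counted, lies inside that span. Given a further step of the class, its reaction energy at B3LYP/def2-SVP less 0.9 kcal/mol stands for the one at B3LYP-D3(BJ)/def2-SVP, allowing 0.4 kcal/mol (how far the span above reaches from its median); it is the shift's spread that the margin measures: how near either level comes to the true value is another matter. This step by the rule: -31.5 kcal/mol less 0.9 kcal/mol comes to -32.4 kcal/mol, where B3LYP-D3(BJ)/def2-SVP gives -32.1 kcal/mol; the difference, 0.3 kcal/mol, is inside the margin. For steps of this kind the more reliable ωB97M-V/def2-TZVP puts the reaction energy about 9 kcal/mol lower than B3LYP-D3(BJ)/def2-SVP does, which would make it about -41 kcal/mol for this step.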